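`C1CCCC(NC(=O)c2ccc(nc2SCCC)[N:4]2[CH2:6][C@H:3]([CH2:2]c3nnn[nH]3)[CH2:1][CH2:5][CH2:7]2)C1`

The pyridine ring, the propyl chain on sulfur, the cyclohexyl amide and the tetrazole ring stay the same on both sides of this step, and C3 keeps its configuration. We draw the molecule here: `C1CCCC(NC(=O)c2ccc(nc2SCCC)[N:4]2[CH2:6][C@H:3]([CH2:2]c3nnn[nH]3)[CH2:1][CH2:5][CH2:7]2)C1`. No bond forms or breaks: this is a piperidine ring moving out of its chair. We read the moving part off the ring atoms, C7-C5-C1-C3-C6-N4, which carry the pyridine ring on N4 and, through C2, the tetrazole ring on C3. Both geometries and energies were taken from a neural network potential, OrbMol v2.

The forecaster began from the plain saturated ring, where leaving the chair costs a fair climb to a crest shaped like a half-chair and the twist-boat sits well above the chair. N4 carries the electron-poor pyridine ring, which delocalises its lone pair and leaves N4 nearly flat, and the forecaster took the softer torsions about C6-N4 and C7-N4 as a reason to trim the crest a little, with the plane of the pyridine free to follow the ring. Next it reasoned that the start was the less favourable chair, with the side chain pressing on the axial hydrogen at C5, and that the twist-boat released most of that crowding, which lowered both the barrier and the end energy relative to the start. The polar tetrazole, with its acidic hydrogen, might fold over N4 or the pyridine face and partly cancel that relief, but the twist-boat could probably keep a similar contact, leaving only a small net effect. The sulfur chain and the amide lay far away and counted as spectators. It committed to a barrier slightly below the parent value and a twist-boat above the start by less than in the parent ring.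

Now we turn to the calculation. The potential aims to copy ωB97M-V with def2-TZVPD. We follow the ring along the path. From the chair the ring goes over to a twist-boat. C2 on C3 is axial in the starting chair. Whether this chair is the lower of the two was not computed. The ring's puckering amplitude moves from 0.56 Å through 0.56 Å at the saddle to 0.77 Å. The total of the bond angles around N4 goes from about 355° in the chair to 351° at the saddle point and to about 360° in the twist-boat. We now put energies on the board. Counting starts at the starting form, in gas-phase electronic energy, where nothing else is named. We find a 9.1 kcal/mol barrier in electronic energy. One initial conformer underlies the barrier. On the barrier in electronic energy the forecaster gave 9.5 kcal/mol, which is 0.4 kcal/mol too high. We also read a return barrier of 7.4 kcal/mol in electronic energy and 9.9 kcal/mol as the free energy of activation at 298 K (Grimme's treatment of low modes). The second minimum sits 1.7 kcal/mol above the first in electronic energy. In free energy at 298 K, end minus start is 1.9 kcal/mol. For the end minus the start in electronic energy the forecast stood at 3.5 kcal/mol, 1.8 kcal/mol too high. The opposite chair lies beyond this step and was not computed.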